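`C[C:1](F)=[C:8]=O.CCC[CH:5]=[O:4]>>CCC[C@H:5]1[C@@:1](C)(F)[C:8](=O)[O:4]1`

`CO[C:1](C)=[C:8]=O.CCC[CH:5]=[O:4]>>CCC[C@@H:5]1[C@:1](C)(OC)[C:8](=O)[O:4]1`

Each of the two reactions drawn here, read from left to right, is a [2+2] cycloaddition of a ketene with a carbonyl compound to a beta-lactone.

The single change between the two structures is the group on C1: a fluorine atom in the fluoro member, a methoxy group in the methoxy member. Everything else in the drawings is shared, except that the products are drawn with mirror-image configurations at C1 and C5; the hand drawn is arbitrary, as each reaction gives both enantiomers. In each ketene, C1 also carries a methyl group and is double-bonded to C8, and C8 is double-bonded to a terminal oxygen. The partner in both members is butanal, whose carbonyl carbon C5 bears a propyl chain and a hydrogen and is double-bonded to O4. Two bonds form in each member: C1-C5 and C8-O4. No bond breaks as drawn. C1-C8 drops to a single bond, and C5-O4 drops to a single bond. The varied group therefore stands directly on an atom that gains a bond, and it stays there in the product. Each product is a beta-lactone, a four-membered ring with one ring oxygen and a ring carbonyl group. Around the ring the atoms run C1, C5, O4, C8, and the terminal oxygen remains on C8 as the carbonyl oxygen. C5 keeps its propyl chain and its hydrogen, C1 keeps its methyl group, and both products are drawn with a defined configuration at C1 and C5.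

The energies at both levels rest on the geometries optimised at B3LYP-D3(BJ)/def2-SVP; every barrier below is an electronic energy in the gas phase; at 1.0 kcal/mol or less a gap counts as too close to call; either member's barrier starts from the separated molecules. At B3LYP-D3(BJ)/def2-SVP the calculation gives 12.0 kcal/mol for the fluoro member and 11.2 kcal/mol for the methoxy member: 0.8 kcal/mol apart, and so too close to call. For the fluoro member the barrier at B3LYP-D3(BJ)/def2-TZVP is 16.0 kcal/mol, for the methoxy member it is 14.7 kcal/mol: the methoxy member has the lower barrier, by 1.3 kcal/mol. The barriers move by +4.0 kcal/mol for the fluoro member and by +3.5 kcal/mol for the methoxy member between B3LYP-D3(BJ)/def2-SVP and B3LYP-D3(BJ)/def2-TZVP; the gap, the methoxy member's barrier less the fluoro member's, goes from -0.8 kcal/mol to -1.3 kcal/mol: a move of 0.5 kcal/mol. For the 461 pairs counted in this class, which 357 reactions make up, the median size of a barrier's move is 2.8 kcal/mol, that of a gap's move 0.4 kcal/mol; 0.8 kcal/mol or less is the move of eight gaps in ten; among the 338 pairs with a called gap at B3LYP-D3(BJ)/def2-SVP the order is the same at B3LYP-D3(BJ)/def2-TZVP for 323, the other way round for none and too close to call for 15; this pair is among those counted. As for a further pair of this class, the gap at B3LYP-D3(BJ)/def2-TZVP is estimated as the gap at B3LYP-D3(BJ)/def2-SVP, plus or minus 0.8 kcal/mol in eight cases of ten; the barriers themselves move at least twice as far: 2.8 kcal/mol in the median against 0.4 kcal/mol; these numbers leave aside how near either level comes to the truth. This pair's own move of the gap, 0.5 kcal/mol, lies within the 0.8 kcal/mol that covers eight cases of ten; and an order that cannot be called at B3LYP-D3(BJ)/def2-SVP is called at B3LYP-D3(BJ)/def2-TZVP: the lower barrier is the methoxy member's.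

How often such an estimate holds was counted on some computed cases of the class; for further cases it may hold less often.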